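What does "the barrier" mean for `C=C/[CH:6]=[N+:4](/C)[O-:5].CC(C)OC[C:3]#[CH:1]>>C=C[C@H:6]1[N:4](C)[O:5][CH:1]=[C:3]1COC(C)C`, when one saddle point carries several numbers?

Begin with the bonds. C6-C3 and O5-C1 have to form, and these two new bonds join the two molecules. C6-N4 drops to a single bond. C3-C1, the triple bond of the alkyne, drops to a double bond. Now read the drawn product: the ring runs through C6, N4, O5, C1 and C3, five atoms in all. C6 carries the vinyl group, N4 the methyl group and C3 the side chain with the ether oxygen. The formal charges on N4 and O5 are gone.

As drawn, from left to right, this step is a 1,3-dipolar cycloaddition of a nitrone to an alkyne.

One saddle point lies between these two ends, and three questions stand open. From which point is its height counted? How far does the number move with the level of theory? And where does the step end?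

We need a convention before any energy: what follows is electronic energy at ωB97M-V/def2-TZVP on geometries from B3LYP-D3(BJ)/def2-SVP in the gas phase, with each barrier counted from the separated molecules, wherever nothing else is named. On that footing the calculation gives the step an 11.9 kcal/mol barrier in electronic energy above the separated molecules at ωB97M-V/def2-TZVP//B3LYP-D3(BJ)/def2-SVP in the gas phase.

Now the starting point. The reactant end of the path is a minimum of its own, the complex in which the two partners sit together. The same saddle point, counted from there, has an 18.8 kcal/mol barrier in electronic energy above the complex of the two partners at ωB97M-V/def2-TZVP//B3LYP-D3(BJ)/def2-SVP in the gas phase.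

The distance between these two zeros can also be read at the level of the geometries. Counted from the complex of the two partners the barrier in electronic energy at B3LYP-D3(BJ)/def2-SVP in the gas phase is 9.1 kcal/mol higher than counted from the separated molecules. One caution: in a basis of this size each partner borrows the other's basis functions once the two are close, which lowers the complex and the transition state by a few kcal/mol against the separated molecules (basis-set superposition).

Next, keep the zero at the separated molecules, keep the geometries, and vary only the level of theory. On the geometries optimised at B3LYP-D3(BJ)/def2-SVP, the saddle point's and those of the minima on both sides, the barrier in electronic energy above the separated molecules in the gas phase comes to 7.7 kcal/mol at B3LYP-D3(BJ)/def2-SVP, 6.9 kcal/mol at B3LYP-D3(BJ)/6-31G(d), 11.6 kcal/mol at M06-2X/6-311+G(d,p), 9.4 kcal/mol at ωB97X-D/def2-SVP and 11.9 kcal/mol at ωB97M-V/def2-TZVP.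

Each of these can be held against the level of the geometries. With the functional kept and the basis changed, going from B3LYP-D3(BJ)/def2-SVP to B3LYP-D3(BJ)/6-31G(d)//B3LYP-D3(BJ)/def2-SVP, in electronic energy in the gas phase, moves the barrier, counted from the separated molecules, by 0.8 kcal/mol: the two values count as about the same. With the basis kept and the functional changed, going from B3LYP-D3(BJ)/def2-SVP to ωB97X-D/def2-SVP//B3LYP-D3(BJ)/def2-SVP, in electronic energy in the gas phase, raises the barrier, counted from the separated molecules, by 1.7 kcal/mol. With both changed, going from B3LYP-D3(BJ)/def2-SVP to M06-2X/6-311+G(d,p)//B3LYP-D3(BJ)/def2-SVP, in electronic energy in the gas phase, raises the barrier, counted from the separated molecules, by 3.9 kcal/mol.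

That leaves the end of the step, the ring `C=C[C@@H]1C(COC(C)C)=CON1C`. The step ends with a reaction energy of -40.0 kcal/mol in electronic energy between the minima at the two ends of the path at ωB97M-V/def2-TZVP//B3LYP-D3(BJ)/def2-SVP in the gas phase. The path also shows a reaction energy of -36.1 kcal/mol in electronic energy between the minima at the two ends of the path at B3LYP-D3(BJ)/def2-SVP in the gas phase.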